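`C/[N+:3]([CH2-:1])=[CH:8]\[C:9](C)=O.Br[C:4]#[CH:2]>>C[N:3]1[CH2:1][CH:2]=[C:4](Br)[C@@H:8]1[C:9](C)=O`

`C=C/[CH:8]=[N+:3](\C)[CH2-:1].Br[C:4]#[CH:2]>>C=C[C@@H:8]1[N:3](C)[CH2:1][CH:2]=[C:4]1Br`

Taken from left to right as drawn, each of the two reactions is a 1,3-dipolar cycloaddition of an azomethine ylide to an alkyne.

One group is changed between the two: C8 bears an acetyl group in the acetyl member and a vinyl group in the vinyl member. On the left-hand side of each reaction stand two separate molecules. One is the azomethine ylide, drawn with a negative charge on C1, a positive charge on N3 and a double bond from N3 to C8. The other is the alkyne, with C4 and C2 joined by a triple bond and the bromine on C4. On the right-hand side of each stands one molecule, a five-membered ring of N3, C1, C2, C4 and C8, drawn without formal charges. It has two bonds that the left-hand side lacks: C8-C4 and C1-C2. The triple bond between C4 and C2 is a double bond on the right, and the double bond between N3 and C8 is a single bond there. No pair of atoms loses its link altogether. The changed group stands on C8 on both sides of both reactions, so it sits directly on an atom whose bonds change, and on the right-hand side that atom is the ring carbon between N3 and C4.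

A reaction energy is, for both members, the difference between the separate, relaxed molecules of the two sides, left-hand side subtracted from right-hand side; reaction energies are ranked with their signs, the more negative being the lower, and not ranked at 1.0 kcal/mol or less apart; the same structures, those optimised at B3LYP-D3(BJ)/def2-SVP, are used at both levels; what is compared throughout is the electronic reaction energy in the gas phase.

At B3LYP/def2-SVP the acetyl member shows a reaction energy of -69.6 kcal/mol, the vinyl member one of -77.7 kcal/mol: a difference of 8.1 kcal/mol, and the vinyl member lies lower.

Taken at B3LYP-D3(BJ)/def2-SVP, the reaction energy is -77.5 kcal/mol in the acetyl member's case and -84.8 kcal/mol in the vinyl member's; the difference comes to 7.3 kcal/mol, and the lower value belongs to the vinyl member.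

Run the vinyl member's reaction forwards and the acetyl member's backwards, on paper: the energy of that exchange is the vinyl member's reaction energy less the acetyl member's.

From B3LYP/def2-SVP to B3LYP-D3(BJ)/def2-SVP, -7.9 kcal/mol is the shift of the acetyl member's reaction energy and -7.1 kcal/mol that of the vinyl member's; the difference was -8.1 kcal/mol and becomes -7.3 kcal/mol: a change of 0.8 kcal/mol.

In this class, where 876 pairs of 582 reactions are counted, a reaction energy shifts by 7.5 kcal/mol in the median, a difference by 0.6 kcal/mol (sizes only); eight in ten differences change by 1.2 kcal/mol at most; ranking is possible at B3LYP/def2-SVP for 784 pairs: at B3LYP-D3(BJ)/def2-SVP the ranking comes out the same in 755, opposite in none, too close to call in 29; this pair was itself counted for the class.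

Looking ahead to the next pair of this class, the difference at B3LYP/def2-SVP is kept as the estimate at B3LYP-D3(BJ)/def2-SVP, with 1.2 kcal/mol either way covering eight cases out of ten; in 755 of the 784 ranked pairs the lower member stays the same; single reaction energies are shifted at least twice as much, 7.5 kcal/mol against 0.6 kcal/mol in the median; whether either level is right in itself, these counts do not say.

For this pair the rule is off by 0.8 kcal/mol, a miss within the 1.2 kcal/mol that covers eight pairs in ten; the ranking is the same both times: the vinyl member lies lower at B3LYP/def2-SVP and at B3LYP-D3(BJ)/def2-SVP.

How often such an estimate holds was counted on some computed cases of the class; for further cases it may hold less often.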